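Seeing the structures, the forecaster thought of two imines meeting. The step as drawn, for my own later use: `C/[CH:4]=[N:5]/[CH3:1].NC[N:2]=[CH2:8]>>C[CH:4]([N:2](CN)[CH3:8])[N:5]=[CH2:1]`. Partner A is `C/[CH:4]=[N:5]/[CH3:1]`, which bears C1, C4, N5 and H1, and partner B is `[CH2:8]=[N:2]CN`, which bears N2 and C8.

Reading off the drawing: partner A has a carbon-nitrogen double bond between C4 and N5, a methyl group on C4, and the methyl carbon C1 on N5, with H1 on C1. Partner B has its double bond between N2 and C8, with C8 as a methylene end and an aminomethyl group on N2. H1 goes from C1 to C8, and N2 binds C4. So C8-H1 forms, N2-C4 forms and C1-H1 breaks. C4-N5 drops to a single bond, C8-N2 drops to a single bond, and C1-N5 rises to a double bond. The reacting atoms C1, H1, C8, N2, C4 and N5 form a ring of six atoms at the transition state.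

The forecaster reasoned that this should be a concerted ene-type transfer. It reasoned that partner A should act as the ene component and partner B as the enophile. A thermal step of this sort was expected to be sluggish, since the hydrogen would have to come off a fairly strong carbon-hydrogen bond. The forecaster argued that the nitrogen lone pair next to C1 should weaken that bond a little. C8 was thought to be a willing hydrogen acceptor, and N2 should be a moderately good nucleophile toward C4. The methyl group on C4 should make C4 slightly less electrophilic. The forecaster judged that these points should fix one estimate of the barrier. H1 should sit roughly midway between C1 and C8, with C1-H1 stretched. The forecaster reasoned that bonding between the heavier atoms should trail the hydrogen shift, and that N2-C4 should still be long. The forecaster concluded that breaking and forming should both be incomplete, and that the transition state should be central.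

Now the optimised path. Along the path the bonds change in one stage, and the saddle point has a single imaginary frequency of 901i cm-1. Which bonds move in that mode? C8-H1 makes up 61% of the stretching of the three forming and breaking bonds in the imaginary mode, C1-H1 makes up 35% of the stretching of the three forming and breaking bonds in the imaginary mode and N2-C4 makes up 4% of the stretching of the three forming and breaking bonds in the imaginary mode.

Next, the bond that gives up the hydrogen, with C1-H1 at 1.10 Å at the reactant end of the path and C1-H1 at 1.27 Å at the transition state. The forecast of 1.40 Å for C1-H1 was 0.13 Å too long. On the receiving side the structure has C8-H1 at 1.55 Å and C8-H1 at 1.11 Å at the product end of the path. The nitrogen-carbon bond across the ring has N2-C4 at 1.45 Å and N2-C4 at 1.74 Å at the transition state. The forecast of 2.00 Å for N2-C4 was 0.26 Å too long.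

How far has each bond come? By bond order is meant the Wiberg bond order in the IAO basis, by charge the IAO charge, at B3LYP-D3(BJ)/def2-SVP. Around the ring the saddle point carries a bond order of 0.32 for C8-H1 at the transition state, a bond order of 0.62 for N2-C4 and a bond order of 0.60 for C1-H1. On the double-bond side of the ring the same structure carries a bond order of 1.32 for C1-N5, a bond order of 1.31 for C4-N5 and a bond order of 1.46 for C8-N2. As shares of the change, N2-C4 stands at 62% of its change in bond order, C8-H1 stands at 34% of its change in bond order and C1-H1 stands at 37% of its change in bond order. The forecast that bonding between the heavier atoms would trail the hydrogen shift does not hold: by this measure N2-C4 is ahead. The three forming and breaking bonds have made 44% of their change in bond order on average, alongside a synchronicity of 0.80 at the transition state. The blind forecast that the transition state would be central holds: the saddle point is central.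

What does reaching that structure cost? The level is ωB97M-V/def2-TZVP//B3LYP-D3(BJ)/def2-SVP in the gas phase and the energies are given in electronic energy, unless something else is named; a barrier is counted from the separated molecules. The electronic distortion energy of partner A at B3LYP-D3(BJ)/def2-SVP in the gas phase, 37.3 kcal/mol, is larger than that of partner B, 8.9 kcal/mol. The two distorted partners then meet with an electronic interaction energy of -15.0 kcal/mol between the two distorted partners at the transition state at B3LYP-D3(BJ)/def2-SVP in the gas phase. For the frontier orbitals, the gap from the HOMO of partner B to the LUMO of partner A at B3LYP-D3(BJ)/def2-SVP, 6.8 eV, is larger than the gap from the HOMO of partner A to the LUMO of partner B at B3LYP-D3(BJ)/def2-SVP, 6.3 eV.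

Now the height itself. Keeping the structures of the saddle point and of the minima on both sides as B3LYP-D3(BJ)/def2-SVP gave them, the barrier in electronic energy above the separated molecules in the gas phase is 31.1 kcal/mol at B3LYP-D3(BJ)/def2-SVP, 37.6 kcal/mol at M06-2X/def2-TZVP and 38.6 kcal/mol at ωB97M-V/def2-TZVP. The blind forecast of 35.0 kcal/mol for the barrier in electronic energy above the separated molecules at ωB97M-V/def2-TZVP//B3LYP-D3(BJ)/def2-SVP in the gas phase was 3.6 kcal/mol too low.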